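`C[C:2](=[O:5])[O:9][CH2:6][CH2:1]c1ncco1>>C[C:2]([OH:5])=[O:9].c1coc([CH:1]=[CH2:6])n1`

`C[C:2](=[O:5])[O:9][CH2:6][CH2:1]c1cccc(Cl)c1>>C[C:2]([OH:5])=[O:9].Clc1cccc([CH:1]=[CH2:6])c1`

Read from left to right, both reactions drawn here are of one class: each is an ester pyrolysis (syn elimination of an acid from a carboxylic or carbonic ester).

The oxazol-2-yl member and the 3-chlorophenyl member both start from an acetate ester on a two-carbon chain. In each, the acetyl carbon C2 carries the carbonyl oxygen O5 and the ester oxygen O9. O9 is joined to the methylene carbon C6, and C6 to the second chain carbon C1, which holds H1. The H1-O5 bond forms, and the H1-C1 and C6-O9 bonds break. C1-C6 rises to a double bond, O9-C2 rises to a double bond, and C2-O5 drops to a single bond. At the transition state the reacting atoms form a ring of six atoms.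

The one group that is changed sits directly on C1, an atom that loses its bond to H1. In the oxazol-2-yl member that group is a five-membered oxazole ring, attached through the ring carbon between its oxygen and its nitrogen. In the 3-chlorophenyl member it is a benzene ring with a chlorine meta to the chain. Each reaction gives acetic acid, with the former H1 now on O5, and a vinyl compound, in which C1 and C6 make up the vinyl group and the ring stays on C1.

The geometries come from B3LYP-D3(BJ)/def2-SVP for both kinds of energy, the harmonic frequencies from the same level; the level B3LYP-D3(BJ)/def2-SVP and the gas phase hold for every barrier here; no lower barrier is named where the two lie within 1.0 kcal/mol; the zero of both barriers is the reactant at its lowest located minimum; to get the zero-point-corrected energy, the harmonic vibrations' zero-point energy is added to the electronic energy.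

The oxazol-2-yl member's barrier stands at 42.9 kcal/mol and the 3-chlorophenyl member's at 45.8 kcal/mol in electronic energy, a gap of 2.9 kcal/mol with the oxazol-2-yl member as the lower.

The oxazol-2-yl member comes to a barrier of 38.6 kcal/mol in the zero-point-corrected energy, the 3-chlorophenyl member to one of 41.0 kcal/mol; the gap is 2.4 kcal/mol, and the lower barrier is the oxazol-2-yl member's.

The barriers move by -4.3 kcal/mol for the oxazol-2-yl member and by -4.8 kcal/mol for the 3-chlorophenyl member between electronic energy and the zero-point-corrected energy; with its sign, as the 3-chlorophenyl member's barrier less the oxazol-2-yl member's, the gap reads +2.9 kcal/mol and then +2.4 kcal/mol: a move of 0.5 kcal/mol.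

Across 157 counted pairs of 169 reactions in this class, a gap moves by 0.2 kcal/mol in the median where a barrier moves by 4.6 kcal/mol (sizes alone), and by 0.4 kcal/mol or less in eight pairs of ten; counted over the 105 pairs whose gap is called in electronic energy: the same order in the zero-point-corrected energy in 102, the other order in none, too close to call in 3; the count holds this pair too.

As for a further pair of this class, carry the gap over from electronic energy to the zero-point-corrected energy unchanged and allow 0.4 kcal/mol, which covers eight cases of ten; a single barrier is another matter: its median move, 4.6 kcal/mol, is at least twice the gap's, 0.2 kcal/mol; these numbers leave aside how near the harmonic treatment comes to the truth.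

Here the gap moves by 0.5 kcal/mol and so lies beyond the 0.4 kcal/mol that eight of ten keep; the order of the two holds, with the oxazol-2-yl member the lower in electronic energy as in the zero-point-corrected energy.

How often such an estimate holds was counted on some computed cases of the class; for further cases it may hold less often.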